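`O=[C:6]1[C@@H:1]2C[C@@H](Oc3ccccc3)[C@@H:8]([CH:2]=[CH:3]2)[O:5]1>>O=[C:6]=[O:5].c1ccc(O[C@@H]2C[CH:1]=[CH:3][CH:2]=[CH:8]2)cc1`

`O=[C:6]1[C@@H:1]2C[C@@H](c3ccc(Br)cc3)[C@@H:8]([CH:2]=[CH:3]2)[O:5]1>>O=[C:6]=[O:5].Brc1ccc([C@@H]2C[CH:1]=[CH:3][CH:2]=[CH:8]2)cc1`

As drawn, from left to right, either reaction is a retro-Diels-Alder loss of carbon dioxide from the bicyclic adduct of a 2-pyrone and an alkene.

The phenoxy member and the 4-bromophenyl member start from the same bridged skeleton, with C1 and C8 as its bridgehead carbons. Three bridges of two atoms each run between these bridgeheads. The first is the cyclic ester: C1 is bonded to the carbonyl carbon C6, C6 to the ring oxygen O5, and O5 to C8. The second is the alkene, with C3 attached to C1 and C2 attached to C8. The third holds two unlabelled carbons, a methylene group on C1 and a substituted ring carbon on C8.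

The bond changes are the same in both reactions. C1-C6 breaks and C8-O5 breaks, and no new sigma bond forms. In the drawn product, C1-C3 rises to a double bond, C2-C8 rises to a double bond, O5-C6 rises to a double bond, and C3-C2 drops to a single bond.

The one change lies on the substituted ring carbon. In the phenoxy member it carries the phenoxy group through that group's oxygen, and in the 4-bromophenyl member it carries the 4-bromophenyl group through a ring carbon. This carbon has no bond that breaks, and it stands next to C8, an atom that loses a bond.

Each member gives carbon dioxide, built from C6, O5 and the carbonyl oxygen. The other product is a cyclohexadiene, with the phenoxy group or the 4-bromophenyl group on its one substituted ring carbon.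

A gap is called only where it is larger than 1.0 kcal/mol; both media use one set of geometries, optimised in the gas phase; the zero of both barriers is the reactant at its lowest located minimum; every barrier below is an electronic energy at B3LYP-D3(BJ)/def2-SVP. The phenoxy member comes to a barrier of 32.5 kcal/mol in the gas phase, the 4-bromophenyl member to one of 31.6 kcal/mol: the two lie 0.9 kcal/mol apart, too close to call. In a conductor-like polarizable continuum model of acetonitrile the barrier is 30.9 kcal/mol for the phenoxy member and 29.4 kcal/mol for the 4-bromophenyl member; between the two lies a gap of 1.5 kcal/mol, the 4-bromophenyl member being the lower. Going from the gas phase to the conductor-like model of acetonitrile, the barrier of the phenoxy member moves by -1.6 kcal/mol, that of the 4-bromophenyl member by -2.2 kcal/mol; with its sign, as the 4-bromophenyl member's barrier less the phenoxy member's, the gap reads -0.9 kcal/mol and then -1.5 kcal/mol: a move of 0.6 kcal/mol. Across 115 counted pairs of 117 reactions in this class, by size, the median move is 2.1 kcal/mol for a barrier and 0.3 kcal/mol for a gap, and eight gaps of ten move by 0.5 kcal/mol or less; where the gap is called in the gas phase, in 26 pairs, the order holds in the conductor-like model of acetonitrile in 23, turns in none and is too close to call in 3; the class's count takes in this pair too. As for a further pair of this class, the estimate of the gap in the conductor-like model of acetonitrile is the gap in the gas phase, to within 0.5 kcal/mol in eight cases of ten; a barrier by itself moves by 2.1 kcal/mol in the median, at least twice as far as a gap (0.3 kcal/mol); these numbers leave aside how near the continuum model comes to the truth. For this pair the gap's move is 0.6 kcal/mol: beyond the 0.5 kcal/mol that covers eight cases of ten; the order of the two is too close to call in the gas phase and called in the conductor-like model of acetonitrile, with the 4-bromophenyl member the lower.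

How often such an estimate holds was counted on some computed cases of the class; for further cases it may hold less often.

Outside that comparison, on the same geometries, the more reliable ωB97M-V/def2-TZVP gives gas-phase barriers of 39.8 kcal/mol for the phenoxy member and 38.6 kcal/mol for the 4-bromophenyl member.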